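`Fc1ccccc1[C:6]#[N+:2][S-:5].C/[CH:9]=[CH:7]\C=O`

Two bonds have to be made, C6-C9 and S5-C7, and no bond between two atoms is lost outright in `Fc1ccccc1[C:6]#[N+:2][S-:5].C/[CH:9]=[CH:7]\C=O>>C[C@@H:9]1[C:6](c2ccccc2F)=[N:2][S:5][C@@H:7]1C=O`. As drawn, from left to right, this step is a 1,3-dipolar cycloaddition of a nitrile sulfide to an alkene.

The molecule on the left is a chain of three heavy atoms, C6, N2 and S5, with a triple bond drawn between C6 and N2. N2 carries a formal positive charge and S5 a formal negative charge, so the molecule as a whole is neutral. C6 carries an aryl group, a phenyl ring with a fluorine on the ring carbon next to the point of attachment. S5 carries no substituent.

The molecule on the right has its double bond between C9 and C7, and each of these two carbons bears one hydrogen. C9 also carries a methyl group, and C7 a formyl group. As drawn, the methyl and formyl groups stand on the same side of the double bond, so the two alkene carbons are different ends.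

The two ends of the chain, C6 and S5, are the atoms that take up the alkene. C6 joins C9, the carbon with the methyl group, and S5 joins C7, the carbon with the formyl group. The C6-N2 bond is drawn triple on the left and double on the right. The C9-C7 bond drops to a single bond. The fluorine, the methyl group and the carbon-oxygen double bond of the formyl group stand outside the list of changing bonds.

New in the product is a five-membered ring of C6, N2, S5, C7 and C9 that carries no formal charge. C6 now bears the aryl group and C9 as well as its double bond to N2, while S5 is a ring sulfur, and C7 and C9 are drawn as stereocentres.

B3LYP-D3(BJ)/def2-SVP for energies, geometries and harmonic frequencies alike, ideal gases at 298.15 K and 1 atm each; in this class two molecules meet at the saddle point, and barriers count from the separated molecules. Added here are the changes in zero-point energy and thermal enthalpy and the entropy term, which is minus the temperature times the change in entropy. This reaction's barrier: 2.5 kcal/mol in electronic energy, 16.5 kcal/mol in free energy; the correction is +14.0 kcal/mol. By itself the entropy term is +13.5 kcal/mol: two molecules that moved freely are one unit at the saddle point, and that motion is now vibration. Over 491 counted reactions of the class: a median of +13.3 kcal/mol, +12.2 kcal/mol to +14.8 kcal/mol for four in five; here it lies inside that range. What to try on a further reaction of the class: add 13.3 kcal/mol, allow a margin of 1.5 kcal/mol; at least four cases in five stayed inside that. Here: 15.8 kcal/mol by the sum, 16.5 kcal/mol by the calculation: 0.7 kcal/mol apart, inside the margin.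

How often such an estimate holds was counted on some computed cases of the class; for further cases it may hold less often.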